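What is the barrier of the step `CC(C)(C)[C@@H:5]([CH:8]=[CH2:6])[O:9][C:1](C(Cl)(Cl)Cl)=[NH:7]>>CC(C)(C)/[CH:5]=[CH:8]/[CH2:6][NH:7][C:1](C(Cl)(Cl)Cl)=[O:9]`, and what does it say for a next step of its class? In the reactant, C5 is a stereocentre that bears a tert-butyl group, one hydrogen and O9, and its neighbour C8 is joined by a double bond to the terminal methylene carbon C6. O9 is bonded to C1, which bears a trichloromethyl group and a double bond to N7, and N7 carries one hydrogen. The step drawn here, read from left to right, is a [3,3]-sigmatropic rearrangement of an allylic imidate to an amide (the Overman type). The new bond N7-C6 forms at the methylene end of the chain, and O9-C5 breaks at the stereocentre. C1-O9 rises to a double bond, and N7-C1 drops to a single bond. C5-C8 rises to a double bond, and C8-C6 drops to a single bond. At the saddle point the reacting atoms form a ring of six atoms, in the chair shape. The product is a secondary amide in which N7 bears C1, C6 and one hydrogen; its new double bond between C5 and C8 is drawn trans, which leaves no stereocentre at C5. Barriers from the reactant at its lowest located minimum, in electronic energy, in the gas phase, on geometries optimised at B3LYP-D3(BJ)/def2-SVP. This step's barrier reads 35.4 kcal/mol at M06-2X/def2-TZVP and 33.9 kcal/mol at ωB97M-V/def2-TZVP, a move by -1.5 kcal/mol. Its class, 211 steps computed alike, has a median of -2.1 kcal/mol for that change, with eight of ten from -3.0 kcal/mol to -1.3 kcal/mol: this step lies inside that span. Take the barrier at M06-2X/def2-TZVP of a next step computed alike and add the median of its class; the barrier at ωB97M-V/def2-TZVP should lie within 0.9 kcal/mol of that: the sum lay that near in eight of ten or more of the steps counted. Left as it stands, this step's 35.4 kcal/mol at M06-2X/def2-TZVP lies 1.5 kcal/mol from its barrier at ωB97M-V/def2-TZVP; once the median is added the distance is 0.6 kcal/mol (the sum: 33.3 kcal/mol): within the allowance. This step is one of the 211 steps counted.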